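Question: for the step `CCC[C:6]#[N+:4][S-:5].C[CH:9]=[CH2:3]>>CCC[C:6]1=[N:4][S:5][C@@H:9](C)[CH2:3]1`, which bonds change between which labelled atoms, and how high is its barrier?

A propyl group sits on C6 of `CCC[C:6]#[N+:4][S-:5]`, the carbon at one end of the three-atom chain of C6, N4 and S5. N4, in the middle of that chain, carries the formal positive charge. S5, at the other end, carries the formal negative charge and bears no further group. In `[CH2:3]=[CH:9]C`, C9 bears a methyl group and one hydrogen, and C3 is a methylene end with two hydrogens. As drawn, from left to right, this step is a 1,3-dipolar cycloaddition of a nitrile sulfide to an alkene.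

The atoms that meet are the two ends of the chain, C6 and S5, and the two carbons of the alkene, C3 and C9. Two bonds form. C6-C3 is a new bond between the propyl-bearing carbon and the methylene end of the alkene. S5-C9 is a new bond between the sulfur and the methyl-bearing carbon. C3-C9, the double bond of the alkene, drops to a single bond. C6-N4, a triple bond as drawn, drops to a double bond. No bond breaks in the step as drawn.

The product `CCC[C:6]1=[N:4][S:5][C@@H:9](C)[CH2:3]1` is a neutral five-membered ring holding one nitrogen, one sulfur and three carbons. C6 now bears the propyl group and a double bond to N4. S5 now bears two ring bonds and no charge. C9 is drawn with one configuration, and C3 is now a ring methylene.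

Barriers from the separated molecules, in electronic energy, in the gas phase, on geometries optimised at B3LYP-D3(BJ)/def2-SVP. Between B3LYP/def2-SVP and B3LYP-D3(BJ)/def2-SVP this step's barrier moves by -7.2 kcal/mol: from 11.9 kcal/mol to 4.7 kcal/mol. The 453 steps of its class computed alike show -9.6 kcal/mol in the median for that change, eight of ten between -11.5 kcal/mol and -7.5 kcal/mol: this step lies over the upper end of that span. In eight of ten or more of these steps the class's median, added to the barrier at B3LYP/def2-SVP, gave the barrier at B3LYP-D3(BJ)/def2-SVP to within 2.1 kcal/mol: on a next step of the class computed alike allow for that much. Tried on this step: 2.3 kcal/mol expected, 4.7 kcal/mol found at B3LYP-D3(BJ)/def2-SVP: off by 2.4 kcal/mol, outside the allowance.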